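Student: What goes on at the bonds in this step: `C1N(CCN(CC)C1)C[C@H:7]([O:5][C:9](C)=[O:2])[CH2:6]n1c(nc(c1)[N+](=O)[O-])C>>[N+]([O-])(c1nc(n(/[CH:6]=[CH:7]\CN2CCN(CC)CC2)c1)C)=O.[O:5]=[C:9]([OH:2])C`?

Tutor: What do the bonds around C6 and C7 look like at the saddle point, and how high is the barrier?

As drawn, the step is a loss of acetic acid from an acetate.

Let us read the drawing. C7 carries the acetate through O5, and also a methylene group linked to a piperazine nitrogen; the other nitrogen of that ring bears an ethyl group. Next to C7 stands C6, which carries H6 and a ring nitrogen of an imidazole with a methyl group and a nitro group. The carbonyl oxygen of the acetate is O2, on C9.

Now compare the two sides. O2-H6 forms, while C7-O5 and C6-H6 break. C7-C6 turns into a double bond. In the acetic acid, O5-C9 rises to a double bond and C9-O2 falls to a single bond.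

So, how far is H6 from C6 and from O2 in the transition structure? And how far is O5 from C7?

For the two bonds that break, the computation gives a C7-O5 distance of 1.44 Å at the path's start and a C6-H6 distance of 1.09 Å at the start of the path. The optimised transition state has an O2-H6 separation of 1.27 Å and C7-O5 at 2.01 Å and C6-H6 at 1.35 Å. Acetic acid shows O2-H6 measuring 0.98 Å in the path's last minimum.

What do these distances mean for the bonds themselves? One word on terms: Wiberg bond orders come from GFN2-xTB. Among the bonds that form or break, the saddle point has O2-H6 with a bond order of 0.39 in the transition state, C7-O5 with a bond order of 0.32 and C6-H6 with a bond order of 0.43. The acetate carbon there shows C9-O2 with a bond order of 1.40 and O5-C9 with a bond order of 1.49. Between the two carbons stands C7-C6 with a bond order of 1.35.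

How high is the barrier, then?

Behind energies and geometries stands a neural network potential named OrbMol v2. The potential stands in for ωB97M-V in def2-TZVPD. Each electronic energy holds a correction from a small network trained on like steps at the potential's target DFT level.

For the energies, gas-phase free energy (298 K and 1 atm, low modes treated after Grimme) is meant, measured from the path's first minimum. The calculation puts the step at a 44.6 kcal/mol barrier. The path began from one starting conformer.

And where does the step end? It comes out with an energy change of 7.8 kcal/mol, from one end of the path to the other, where the products lie together as one complex. The thermal terms stem from the potential without the correction.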